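Which atoms of the dipole bond to which atoms of the aldehyde, and what does the calculation say about each way of pairing them?

Start with the two partners as drawn, before any energy comes in. In `FC(F)(F)[C:6]#[N+:1][S-:9]` the trifluoromethyl group sits on C6, C6 is triple-bonded to N1, N1 carries the positive charge, and S9, bonded to N1 alone, carries the negative charge. In `C[CH:8]=[O:7]` a methyl group and one hydrogen sit on C8, and C8 is double-bonded to O7. The dipole presents two end atoms, C6 and S9, and the aldehyde presents two atoms, C8 and O7.

Each drawn product has a five-membered ring. In one pairing the aldehyde oxygen goes to the dipole carbon and the aldehyde carbon goes to the dipole sulfur: `FC(F)(F)[C:6]#[N+:1][S-:9].C[CH:8]=[O:7]>>C[C@@H:8]1[S:9][N:1]=[C:6](C(F)(F)F)[O:7]1`. This is the carbon to dipole sulfur path, where C6-O7 forms and S9-C8 forms. The partners can also pair the other way round. The carbon to dipole carbon path: this way round is one of two ways in which these two partners could add; calculation alone does not settle which way such partners take in an experiment. Its reaction is `FC(F)(F)[C:6]#[N+:1][S-:9].C[CH:8]=[O:7]>>C[C@@H:8]1[C:6](C(F)(F)F)=[N:1][S:9][O:7]1`: C6-C8 forms and S9-O7 forms. On both paths O7-C8 drops to a single bond, and C6-N1, triple-bonded in the dipole, is drawn double in the product.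

Three things are open. How far have the new bonds come at each transition state? How high is the barrier on each path, counted from the same pair of molecules? And which path has the lower barrier?

Take the bonds now. Bond orders are Wiberg bond orders in the IAO basis, at B3LYP-D3(BJ)/def2-SVP. Following the carbon to dipole sulfur path, the optimised saddle point has C6-O7 at 1.94 Å and S9-C8 at 2.70 Å at the transition state of the carbon to dipole sulfur path. In the calculation, C6-O7 stands at 29% of its change in bond order, and S9-C8 stands at 31% of its change in bond order. Turning to the carbon to dipole carbon path, the optimised saddle point has C6-C8 at 2.01 Å and S9-O7 at 2.47 Å at the transition state of the carbon to dipole carbon path. Here, C6-C8 stands at 42% of its change in bond order, and S9-O7 stands at 31% of its change in bond order.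

Now the heights. Barriers are counted from the separated molecules; unless something else is named they are given in electronic energy, in the gas phase, at ωB97M-V/def2-TZVP//B3LYP-D3(BJ)/def2-SVP. In the calculation, going from the carbon to dipole sulfur path to the carbon to dipole carbon path raises the barrier in electronic energy above the separated molecules at ωB97M-V/def2-TZVP//B3LYP-D3(BJ)/def2-SVP in the gas phase by 9.4 kcal/mol, from 4.0 kcal/mol to 13.4 kcal/mol. The carbon to dipole sulfur path is favoured over the carbon to dipole carbon path, of the paths computed.

What sets the two transition states apart? Start with their place along each path: the transition state is early in both paths. And how do the two new bonds stand against each other on the sulfur path? Computed progress gives the answer: at the transition state of the carbon to dipole sulfur path, S9-C8 and C6-O7 are about equally far along.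

What of the products? The reaction energy in electronic energy between the separate, relaxed molecules of the two sides at ωB97M-V/def2-TZVP//B3LYP-D3(BJ)/def2-SVP in the gas phase on the carbon to dipole carbon path, -36.3 kcal/mol, is higher than that on the carbon to dipole sulfur path, -48.4 kcal/mol.

The geometries came with barriers of their own. The barrier in electronic energy above the separated molecules at B3LYP-D3(BJ)/def2-SVP in the gas phase on the carbon to dipole sulfur path, 2.0 kcal/mol, is lower than that on the carbon to dipole carbon path, 9.8 kcal/mol.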